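`CC1(CC#N)C[C:4](=[O+:2][O-:5])C1`

You have a bond to make here, C4-O5, and C4-O2 drops to a single bond. Here is the step as drawn, with the reacting atoms labelled: `CC1(CC#N)C[C:4](=[O+:2][O-:5])C1>>CC1(CC#N)C[C:4]2(C1)[O:2][O:5]2`. The step drawn here, read from left to right, is a closure of a carbonyl oxide to a dioxirane.

Start with the left side. C4 is a member of a four-membered carbon ring, and the ring carbon two bonds away from C4 carries a methyl group and a cyanomethyl group. C4 has a double bond to O2, O2 holds a positive formal charge, and O5, bound to O2, holds a negative one. Now the right side. C4, O2 and O5 make up a three-membered ring, C4 belongs to both rings, and the formal charges are gone. You can see that the oxygen-oxygen bond is drawn on both sides, and that the methyl and cyanomethyl groups are drawn alike on both sides. O5 is joined to O2 and O2 to C4, so a new bond from O5 to C4 closes a ring. The labels O2 and O5 stay on the same two oxygens throughout, and C4 stays the same carbon, so you can follow them from one side to the other.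

For the energies that come, energies are given in electronic energy at B3LYP-D3(BJ)/def2-SVP in the gas phase and a barrier is counted from the minimum at the reactant end of the path, unless something else is named. For the bonds, the bond orders are of Wiberg's kind, in the IAO basis and the charges are IAO charges.

Now walk along the path with your eye on C4-O5. At 4% of the stretch of the path in which the bonds change, the electronic energy at B3LYP-D3(BJ)/def2-SVP in the gas phase is 19.8 kcal/mol above the minimum at the reactant end of the path, with C4-O5 at 1.98 Å (bond order 0.36). Where does the transition state lie? The transition state comes at 7% of the stretch of the path in which the bonds change. And how far has the bond change come there? Judged by how far the bond change has come at the transition state, 12% (under 40% early, over 60% late), the transition state is early; the per cent of the stretch says where it lies on the way, which is another measure. How high is the climb from the reactant end? Here the calculation gives a barrier that comes to 19.8 kcal/mol in electronic energy above the minimum at the reactant end of the path at B3LYP-D3(BJ)/def2-SVP in the gas phase. Beside it stands a barrier that comes to 17.0 kcal/mol in electronic energy above the minimum at the reactant end of the path at ωB97M-V/def2-TZVP//B3LYP-D3(BJ)/def2-SVP in the gas phase.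

At which point of the path is C4-O5 half changed? C4-O5 is half changed at 40% of the stretch of the path in which the bonds change. Keep watching C4 and O5. At 52% of the stretch of the path in which the bonds change, the electronic energy at B3LYP-D3(BJ)/def2-SVP in the gas phase is 10.6 kcal/mol above the minimum at the reactant end of the path, with C4-O5 at 1.72 Å (bond order 0.70). The path goes on beyond the point at 52% of that stretch: the energy there is still 32.6 kcal/mol above the minimum at the product end of the path. For the step as drawn, the calculation gives a reaction energy of -22.0 kcal/mol in electronic energy between the minima at the two ends of the path at B3LYP-D3(BJ)/def2-SVP in the gas phase.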